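Where between its two ends does the saddle point of this step lie: `CCO[C@H:7]1[CH2:3][CH:6]=[N:5]1>>CCO/[CH:7]=[N:5]/[CH:6]=[CH2:3]`? As drawn, from left to right, this step is a four-electron ring opening of a 1-azetine.

Left side first. The ring has four members. Going round it: C7, C3, C6, N5 and back to C7, with a double bond between C6 and N5. C7 carries the ethoxy group and one hydrogen; C3 is a methylene. On the right there is no ring, just an open chain in the order C7, N5, C6, C3, with the ethoxy group still on C7.

Bookkeeping from the drawings: C3-C7 breaks. C3-C6 rises to a double bond. N5-C7 rises to a double bond. C6-N5 drops to a single bond. Nothing new forms between atoms that started apart. The ethoxy group sits directly on one end of the breaking bond. The other end, C3, has no substituent at all.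

Open questions for later me: how long is the breaking bond at the transition state? How far has each of the four bonds come there? Which end of the breaking bond collects electrons? What does the whole thing cost?

The charges are IAO charges and the bond orders are of Wiberg's kind, in the IAO basis, at B3LYP-D3(BJ)/def2-SVP. Length first: the starting ring has C3-C7 at 1.57 Å at the reactant end of the path, and the optimised saddle point has C3-C7 at 2.04 Å at the transition state.

The breaking bond carries a bond order of 0.55 for C3-C7. C3-C7 stands at 45% of its change in bond order. The three remaining bonds carry a bond order of 1.32 for C3-C6, a bond order of 1.22 for N5-C7 and a bond order of 1.60 for C6-N5.

Now the two ends of the breaking bond. On the methylene side the calculation shows C3 with a charge of -0.32 e at the reactant end of the path and C3 with a charge of -0.40 e at the transition state. On the ethoxy side it shows C7 with a charge of 0.20 e at the reactant end of the path and C7 with a charge of 0.22 e at the transition state.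

Back to the opening question: this is a central transition state. As for the shape of the path, along the path the bonds change in one stage.

Last, the cost and the end point. What follows is electronic energy at B3LYP-D3(BJ)/def2-TZVP on geometries from B3LYP-D3(BJ)/def2-SVP in the gas phase wherever nothing else is named, with each barrier counted from the minimum at the reactant end of the path. For this climb the calculation arrives at a barrier of 18.5 kcal/mol in electronic energy above the minimum at the reactant end of the path at B3LYP-D3(BJ)/def2-TZVP//B3LYP-D3(BJ)/def2-SVP in the gas phase. The path ends with a reaction energy of -21.8 kcal/mol in electronic energy between the minima at the two ends of the path at B3LYP-D3(BJ)/def2-TZVP//B3LYP-D3(BJ)/def2-SVP in the gas phase.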